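Two bonds concern us in `n1ccc2c(c1N1CC[N:9](CC3CC3)CCC1)nc(-c1ccc(c(F)c1)F)[nH]2.C[CH2:5][Br:1]>>C[CH2:5][N@@+:9]1(CC2CC2)CCCN(c2nccc3[nH]c(-c4ccc(F)c(F)c4)nc23)CC1.[Br-:1]`: N9-C5 forms and C5-Br1 breaks. The substrate holds a seven-membered ring with two nitrogens. N9 is the ring nitrogen that carries the cyclopropylmethyl group, and C5 is the methylene carbon of the bromoethane. In the product N9 has four carbon neighbours and a formal positive charge, and Br1 stands alone as bromide.

The change drawn is a substitution of halide by a tertiary amine.

So let us put our questions on the board. How high is the barrier of this step? Which kind of energy do we quote for it? From which zero do we count?

We begin by fixing the setting: gas-phase electronic energy, with barriers measured from the isolated molecules, if nothing else is said. Behind both geometries and energies stands OrbMol v2, which is a neural network potential. For our step the computation finds a barrier of 20.7 kcal/mol, in electronic energy, above the separated molecules. A single initial conformer stands behind the barrier.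

Now we leave the bare electronic energy and turn to the next kind that we have for this saddle point, the free energy. Its low modes are treated after Grimme: each vibration's entropy lies between that of a harmonic oscillator and that of a free rotor, the softer the vibration the closer to the rotor, while zero-point energy and enthalpy stay harmonic. On that footing the saddle point carries a barrier of 35.8 kcal/mol, in free energy (Grimme's treatment of low modes, 298 K, 1 atm), above the separate molecules. Put side by side, free energy in place of electronic energy lifts the barrier from the isolated molecules by 15.1 kcal/mol.

What about the other zero on our board? With two partners we have a choice to look at, and counting from the two partners' complex instead of the isolated molecules puts 8.3 kcal/mol on the electronic barrier. Written out, the calculation yields a barrier of 29.0 kcal/mol, in electronic energy, above the complex of both partners. Back in free energy, the same saddle point stands at a barrier of 30.9 kcal/mol, in free energy, above the complex of both partners. The potential was trained to match ωB97M-V in def2-TZVPD.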